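The question is how high the barrier of the step `CC(C)(C)/[CH:5]=[CH:3]/[CH:7]=[CH:6]\[CH:1]=[C:8]=O>>CC(C)(C)[C@@H:5]1[CH:3]=[CH:7][CH:6]=[CH:1][C:8]1=O` is, and what that number depends on.

As drawn, C5 carries the tert-butyl group and one hydrogen, while C8 carries the ketene oxygen and no hydrogen. C3 stands next to C5 and C1 next to C8, and each of these two carries one hydrogen. The step drawn here, read from left to right, is a six-electron ring closure of a dienylketene to a cyclohexa-2,4-dienone. C8-C5 forms as the new bond. C3-C5, C6-C7 and C8-C1 each drop to a single bond, and C3-C7 and C1-C6 each rise to a double bond. The product holds a six-membered ring.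

The forecaster reasoned that the ketene carbon C8 would let the new bond develop with little distortion. The tert-butyl group was expected to rotate outward and add little cost. The forecaster assumed an extended conformer as the lowest reactant minimum and expected rotation out of it to add to the intrinsic barrier. For the overall energy, the forecaster reasoned that loss of the ketene unit would make the closure favourable, and it mistook the product, which is linearly conjugated, for a cross-conjugated dienone that it thought would temper the gain.

For the numbers, the level is ωB97M-V/def2-TZVP//B3LYP-D3(BJ)/def2-SVP in the gas phase and the energies are given in electronic energy, unless something else is named; a barrier is counted from the reactant at its lowest located minimum. The calculation finds a barrier of 14.1 kcal/mol in electronic energy above the reactant at its lowest located minimum at ωB97M-V/def2-TZVP//B3LYP-D3(BJ)/def2-SVP in the gas phase. The blind forecast of 12.0 kcal/mol for the barrier in electronic energy above the reactant at its lowest located minimum at ωB97M-V/def2-TZVP//B3LYP-D3(BJ)/def2-SVP in the gas phase lies 2.1 kcal/mol under the calculated value.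

The minimum at the reactant end of the path is a starting point of its own. From it, the saddle point stands at a barrier of 11.9 kcal/mol in electronic energy above the minimum at the reactant end of the path at ωB97M-V/def2-TZVP//B3LYP-D3(BJ)/def2-SVP in the gas phase.

Next comes the level of theory. Keeping the structures of the saddle point and of the minima on both sides as B3LYP-D3(BJ)/def2-SVP gave them, the barrier in electronic energy above the reactant at its lowest located minimum in the gas phase is 10.8 kcal/mol at B3LYP-D3(BJ)/def2-SVP, 14.7 kcal/mol at M06-2X/def2-TZVP, 14.1 kcal/mol at ωB97X-D/6-311+G(d,p) and 14.1 kcal/mol at ωB97M-V/def2-TZVP. Set against B3LYP-D3(BJ)/def2-SVP, M06-2X/def2-TZVP//B3LYP-D3(BJ)/def2-SVP raises the barrier, counted from the reactant at its lowest located minimum, by 4.0 kcal/mol, both in electronic energy in the gas phase. In the same way, set against B3LYP-D3(BJ)/def2-SVP, ωB97X-D/6-311+G(d,p)//B3LYP-D3(BJ)/def2-SVP raises the barrier, counted from the reactant at its lowest located minimum, by 3.4 kcal/mol, both in electronic energy in the gas phase.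

The step leads to the dienone. For the overall change, the calculation arrives at a reaction energy in electronic energy between the separate, relaxed molecules of the two sides at ωB97M-V/def2-TZVP//B3LYP-D3(BJ)/def2-SVP in the gas phase that comes to -24.6 kcal/mol. The blind forecast of -20.0 kcal/mol for the reaction energy in electronic energy between the separate, relaxed molecules of the two sides at ωB97M-V/def2-TZVP//B3LYP-D3(BJ)/def2-SVP in the gas phase lies 4.6 kcal/mol over the calculated value. The path itself ends with a reaction energy in electronic energy between the minima at the two ends of the path at ωB97M-V/def2-TZVP//B3LYP-D3(BJ)/def2-SVP in the gas phase that comes to -26.8 kcal/mol, beside a reaction energy in electronic energy between the minima at the two ends of the path at B3LYP-D3(BJ)/def2-SVP in the gas phase that comes to -26.1 kcal/mol.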